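`C[Se@@:1](=[O:6])[CH2:3][CH:4](C1CC1)C1CC1`

The bonds to be made and broken are H4-O6, H4-C4 and C3-Se1, in the reaction drawn as `C[Se@@:1](=[O:6])[CH2:3][CH:4](C1CC1)C1CC1>>C[Se:1][OH:6].C1CC1[C:4](C1CC1)=[CH2:3]`. As drawn, from left to right, this step is a selenoxide syn elimination. The reactant is a selenoxide: Se1 carries a methyl group, the doubly bonded oxygen O6 and the methylene carbon C3, and the drawing fixes its configuration. C3 is joined to C4, a methine carbon that bears H4 and two cyclopropyl groups. H4 is the one hydrogen on C4, and O6 is the one oxygen of the molecule. In the reactant O6 and C4 are linked through Se1 and C3. H4-O6 forms, H4-C4 breaks and C3-Se1 breaks. Two separate molecules result. In one, `C[Se:1][OH:6]`, Se1 bears the methyl group and O6, now singly bonded, and O6 bears the former H4. The other is the alkene `[CH2:3]=[C:4](C1CC1)C1CC1`, where C4-C3 rises to a double bond, C4 bears the two cyclopropyl groups and C3 stands as a methylene end. In the steps of this class one molecule passes through the saddle point; either barrier is a height above the reactant at its lowest located minimum; energies, harmonic frequencies and geometries are from B3LYP-D3(BJ)/def2-SVP, the gas ideal, 1 atm, 298.15 K. Zero-point energy, thermal enthalpy and entropy all change on the way up; the first two changes, and minus the temperature times the third, make the electronic barrier a free energy of activation. The electronic barrier of this step, 19.0 kcal/mol, becomes 15.2 kcal/mol in free energy: the correction amounts to -3.8 kcal/mol. A median correction of -3.6 kcal/mol comes from 158 counted steps of the class; the range -4.4 kcal/mol to -2.9 kcal/mol covers four of five; the step told here lies inside that range. With 3.6 kcal/mol taken off, the electronic barrier met the barrier in free energy within 0.8 kcal/mol in at least four of five counted steps; the same serves for a further step of the class. For this step the median correction gives 15.4 kcal/mol, the computed barrier 15.2 kcal/mol: a gap of 0.2 kcal/mol, inside the margin.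

How often such an estimate holds was counted on some computed cases of the class; for further cases it may hold less often.

On the same geometries the more reliable ωB97M-V/def2-TZVP gives this step an electronic barrier of 27.7 kcal/mol.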